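Begin with what the drawing shows. In `C[C@H]1N[C@H:3]1[C:4]#[N:7]` the atom C3 is a ring carbon of a three-membered ring made of two carbons and one nitrogen. Its ring neighbours are the nitrogen, which carries a hydrogen, and a carbon that bears a methyl group. Outside the ring, C3 holds the cyano group through C4, and C4 is triply bonded to N7. In the product `C[C@H]1N[C@H:3]1[N+:7]#[C-:4]` the same two atoms are still triply bonded to each other, but now N7 is the one attached to C3, with a formal positive charge on N7 and a formal negative charge on C4.

What has to happen, then? The bond C3-C4 breaks and the bond C3-N7 forms, in the same step. At the saddle point the reacting atoms C3, C4 and N7 form a ring of three atoms. The small ring of the reactant itself is drawn unchanged on both sides.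

How high is the climb for such a turn of the cyano group, and how much does the answer depend on the level that is asked? A number means nothing until its convention is fixed: barriers are counted from the minimum at the reactant end of the path; unless something else is named they are given in electronic energy, in the gas phase, at B3LYP-D3(BJ)/def2-SVP.

For the step at the geometry's own level, the calculation gives a 61.5 kcal/mol barrier in electronic energy above the minimum at the reactant end of the path at B3LYP-D3(BJ)/def2-SVP in the gas phase. And where does the product end lie? The same calculation gives a reaction energy of 19.1 kcal/mol in electronic energy between the minima at the two ends of the path at B3LYP-D3(BJ)/def2-SVP in the gas phase.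

What remains when the dispersion correction is left off? The calculation then gives a 61.9 kcal/mol barrier in electronic energy above the minimum at the reactant end of the path at B3LYP/def2-SVP//B3LYP-D3(BJ)/def2-SVP in the gas phase. As for the difference, set against B3LYP-D3(BJ)/def2-SVP, B3LYP/def2-SVP//B3LYP-D3(BJ)/def2-SVP moves the barrier, counted from the minimum at the reactant end of the path, by 0.4 kcal/mol, which counts as about the same, both in electronic energy in the gas phase. For the two ends of the path it gives a reaction energy of 19.3 kcal/mol in electronic energy between the minima at the two ends of the path at B3LYP/def2-SVP//B3LYP-D3(BJ)/def2-SVP in the gas phase.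

What does the next level say of the same climb? The calculation gives a 58.5 kcal/mol barrier in electronic energy above the minimum at the reactant end of the path at M06-2X/def2-TZVP//B3LYP-D3(BJ)/def2-SVP in the gas phase. In comparison, set against B3LYP-D3(BJ)/def2-SVP, M06-2X/def2-TZVP//B3LYP-D3(BJ)/def2-SVP lowers the barrier, counted from the minimum at the reactant end of the path, by 3.0 kcal/mol, both in electronic energy in the gas phase. Between the ends it finds a reaction energy of 19.4 kcal/mol in electronic energy between the minima at the two ends of the path at M06-2X/def2-TZVP//B3LYP-D3(BJ)/def2-SVP in the gas phase.

One level is still to be asked. There the calculation gives a 57.9 kcal/mol barrier in electronic energy above the minimum at the reactant end of the path at ωB97M-V/def2-TZVP//B3LYP-D3(BJ)/def2-SVP in the gas phase, and it finds a reaction energy of 19.6 kcal/mol in electronic energy between the minima at the two ends of the path at ωB97M-V/def2-TZVP//B3LYP-D3(BJ)/def2-SVP in the gas phase. As for the barrier, set against B3LYP-D3(BJ)/def2-SVP, ωB97M-V/def2-TZVP//B3LYP-D3(BJ)/def2-SVP lowers the barrier, counted from the minimum at the reactant end of the path, by 3.6 kcal/mol, both in electronic energy in the gas phase.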